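Student: Here is the step, `C[N+:9](=[CH2:5])[CH2-:7].CN(C)C(=O)[C:4]#[CH:8]>>CN(C)C(=O)[C:4]1=[CH:8][CH2:5][N:9](C)[CH2:7]1`; how high is its barrier, and what does its transition state look like?

Tutor: The forecaster thought that the molecule with the charged nitrogen would have a high-lying filled orbital. The step drawn here, read from left to right, is a 1,3-dipolar cycloaddition of an azomethine ylide to an alkyne. Partner A is `[CH2:5]=[N+:9]([CH2-:7])C`, which bears C5, C7 and N9, and partner B is `[CH:8]#[C:4]C(=O)N(C)C`, which bears C4 and C8.

Take the drawing slowly. In partner A, N9 carries the formal positive charge and a methyl group. C5 is a methylene carbon double-bonded to N9, and C7 is a methylene carbon with the formal negative charge. In partner B, C8 is the terminal carbon of the triple bond and carries a hydrogen, while C4 bears the dimethylamide group. Look at which atoms must meet: C5 has to reach C8, and C7 has to reach C4. The new bonds are C5-C8 and C7-C4, and C5-N9 drops to a single bond. The triple bond between C8 and C4 becomes a double bond. The product holds a five-membered ring of N9, C5, C8, C4 and C7.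

Now follow the forecast from there. The forecaster reasoned that the dimethylamide group would pull electron density out of the triple bond and lower its empty orbital. It concluded that the two partners would be well matched and that the barrier should be small. On the lengths, the forecaster argued that the amide would make C8 the more electrophilic carbon. It expected C5-C8 to be the shorter of the two new bonds at the transition state. The forecaster reasoned that the amide would stabilise negative charge developing at C4, and it expected C7-C4 to lag. The forecaster judged that a low barrier and a strongly exothermic ring closure would put the transition state early on the path to the product.

Keep those expectations in mind, and turn to the calculation. The level is M06-2X/def2-TZVP//B3LYP-D3(BJ)/def2-SVP in the gas phase, the energies are given in electronic energy and a barrier is counted from the separated molecules, unless something else is named.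

How high is the barrier, then? The calculation assigns the step a barrier that comes to 2.1 kcal/mol above the complex of the two partners, in electronic energy at M06-2X/def2-TZVP//B3LYP-D3(BJ)/def2-SVP in the gas phase. The same step has a barrier that comes to -5.9 kcal/mol above the separated molecules, in electronic energy at M06-2X/def2-TZVP//B3LYP-D3(BJ)/def2-SVP in the gas phase. The blind forecast of 7.0 kcal/mol for the barrier in electronic energy above the separated molecules at M06-2X/def2-TZVP//B3LYP-D3(BJ)/def2-SVP in the gas phase was 12.9 kcal/mol too high. The separated molecules first bind to a complex that lies 8.0 kcal/mol below them; the saddle point lies above that complex and below the separated molecules: hence the minus sign.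

What about the whole step, from one side of the arrow to the other? The ring closure comes with a reaction energy that comes to -85.1 kcal/mol between the separate, relaxed molecules of the two sides, in electronic energy at M06-2X/def2-TZVP//B3LYP-D3(BJ)/def2-SVP in the gas phase.

What does it cost to bring the partners into shape? The electronic distortion energy of partner A at B3LYP-D3(BJ)/def2-SVP in the gas phase, 3.4 kcal/mol, and that of partner B, 3.7 kcal/mol, are about the same. The contact between them brings an electronic interaction energy of -16.7 kcal/mol between the two distorted partners at the transition state at B3LYP-D3(BJ)/def2-SVP in the gas phase.

And the orbitals of the two partners? The calculation places the HOMO of partner A at -4.2 eV at B3LYP-D3(BJ)/def2-SVP and the LUMO of partner B at -0.9 eV at B3LYP-D3(BJ)/def2-SVP. The gap from the HOMO of partner B to the LUMO of partner A at B3LYP-D3(BJ)/def2-SVP, 6.8 eV, is larger than the gap from the HOMO of partner A to the LUMO of partner B at B3LYP-D3(BJ)/def2-SVP, 3.3 eV.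

Next come the distances of the two new bonds. The product has C5-C8 at 1.50 Å at the product end of the path and C7-C4 at 1.51 Å. The optimised structure has C5-C8 at 2.45 Å at the transition state. The forecast of 2.20 Å for C5-C8 was 0.25 Å too short. The same structure also has C7-C4 at 2.68 Å. The forecast of 2.60 Å for C7-C4 was 0.08 Å too short, which counts as a hit.

One more convention is needed for what remains: bond orders are Wiberg bond orders in the IAO basis and charges are IAO charges, at B3LYP-D3(BJ)/def2-SVP.

How much charge has moved between the partners? Partner A has given up 0.20 e of charge at the transition state, and partner B has taken up 0.20 e of charge at the transition state.

Now look at the bonds themselves. For the new bonds the calculation finds a C5-C8 bond order of 0.22 at the transition state and a C7-C4 bond order of 0.13. The bonds that the partners bring along show a C5-N9 bond order of 1.34, a C8-C4 bond order of 2.62 and an N9-C7 bond order of 1.40.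

How far have the new bonds come? C5-C8 stands at 16% of its change in bond order, and C7-C4 stands at 10% of its change in bond order. The two forming bonds have made 13% of their change in bond order on average. The blind forecast that the transition state would be early holds: the transition state is early.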